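The bonds to be made and broken are named by the atom labels of the reaction as drawn, `[CH2:8]=[N+:7]=[N-:2].O=C(C(F)(F)F)[C:3]1=[CH:1]CCC1>>O=C(C(F)(F)F)[C@:3]12CCC[C@H:1]1[N:2]=[N:7][CH2:8]2`. The step drawn here, read from left to right, is a 1,3-dipolar cycloaddition of a diazo compound to an alkene. The left side holds two separate molecules. One is diazomethane, a chain of three heavy atoms, C8, N7 and N2, drawn with a positive formal charge on N7 and a negative formal charge on N2. C8 is its methylene end, and N2 is its terminal nitrogen. The other molecule is a cyclopentene whose ring double bond runs between C3 and C1. C3 carries a trifluoroacetyl group, attached through the carbonyl carbon, and C1 carries one hydrogen atom. The right side holds a single molecule, built from two five-membered rings that share the C3-C1 bond. Two bonds form: C8-C3 joins the methylene end to the acylated ring carbon, and N2-C1 joins the terminal nitrogen to the ring carbon that bears hydrogen. C8-N7 drops to a single bond, and C3-C1 drops to a single bond. No bond is drawn as broken outright. The new ring consists of C3, C1, N2, N7 and C8, and the product is drawn with no formal charges. C3 ends as a quaternary carbon, and both C3 and C1 are drawn as stereocentres. Both reaction energies are taken between the separate, relaxed molecules of the two sides, the reactant side's energy being taken off the product side's; energies, geometries and harmonic frequencies alike come from B3LYP-D3(BJ)/def2-SVP, gas phase; in this class two molecules become one; each species counts as an ideal gas at 1 atm, 298.15 K. The electronic reaction energy of this step, -31.0 kcal/mol, becomes -12.3 kcal/mol in free energy: the correction amounts to +18.7 kcal/mol. Two molecules end as one, so free motion has turned into vibration: the entropy term alone comes to +14.9 kcal/mol; the rest of the correction, +3.8 kcal/mol, is zero-point energy and thermal enthalpy. Taking every class together, over 22,021 computed steps in which two molecules become one, none larger than 28 non-hydrogen atoms, the correction has a median of +18.1 kcal/mol, and four in five lie between +16.1 kcal/mol and +19.7 kcal/mol; so a step of no known class is estimated by its electronic reaction energy plus 18.1 kcal/mol, with 2.0 kcal/mol as the margin. That count is mostly of cycloadditions, though, and a whole class of any kind can lie outside its margin, often at about 15 kcal/mol. The 719 steps counted for this class have their median correction at +18.4 kcal/mol, and four in five of the corrections lie between +17.2 kcal/mol and +19.5 kcal/mol; the step told here stands inside that range. With the class known, add 18.4 kcal/mol to a further step's electronic reaction energy to get the one in free energy, with a margin of 1.2 kcal/mol, that range's farthest reach from its median; such a margin covers the correction alone and says nothing of how accurate either reaction energy is. On this step the coarser rule gives -12.9 kcal/mol against -12.3 kcal/mol computed: 0.6 kcal/mol apart, inside the coarser rule's margin of 2.0 kcal/mol. The class's rule on this step: -31.0 kcal/mol plus 18.4 kcal/mol gives -12.6 kcal/mol, 0.3 kcal/mol from the computed -12.3 kcal/mol, inside the class's margin of 1.2 kcal/mol; of the two the class's rule lands nearer.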